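Bonds to make and break, from the drawing `C[C:5](O)([OH:8])[CH:6](N)O>>N[CH2:6]O.C[C:5](O)=[O:8]`: C6-H8 to make, H8-O8 and C6-C5 to break, and C5-O8 rises to a double bond. A carbon-hydrogen bond forms, a carbon-carbon bond breaks, a hydrogen-oxygen bond breaks and a carbon-oxygen single bond becomes a double bond: this step and the other members of its class, steps that start from one molecule, taken from two public data sets and computed anew, share this pattern of bonds. The sorting looks at the changing bonds and at which of them share an atom, at nothing beyond in the molecule; the members hold up to 10 non-hydrogen atoms.

Now the molecule itself, for later me. The reactant `C[C:5](O)([OH:8])[CH:6](N)O` is one neutral molecule, a short chain in which C5 is bonded to C6. C5 carries a methyl group and two hydroxyl groups, drawn alike. The labels mark one of the two, O8 with its hydrogen H8, as the reacting one. C6 carries an amino group, a hydroxyl group and one hydrogen that has no label. H8 and C6 are linked through O8 and C5. At the saddle point the reacting atoms C5, C6, H8 and O8 form a ring of four atoms. One molecule gives two, both neutral as drawn. In aminomethanol, `N[CH2:6]O`, the new bond is C6-H8: C6 now bears the former H8 beside its amino group, its hydroxyl group and its unnamed hydrogen. In acetic acid, `C[C:5](O)=[O:8]`, C5 now bears O8 as a carbonyl oxygen, beside its methyl group and its other hydroxyl group.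

Both barriers count from the minimum at the reactant end of the path, at B3LYP-D3(BJ)/def2-SVP in the gas phase, with geometries and harmonic frequencies of that level; in this class one molecule passes through the saddle point. Zero-point energy is what a molecule's vibrations keep at absolute zero; a barrier takes in its change from starting point to saddle point. This step's barrier goes from 78.2 kcal/mol in electronic energy to 72.9 kcal/mol with zero-point energy: by -5.3 kcal/mol. 191 of this class's steps give a median correction of -4.9 kcal/mol; their middle four fifths span -5.7 kcal/mol to -3.9 kcal/mol; the step told here lies inside that range. With only the electronic barrier of a further step in hand: take off 4.9 kcal/mol, keep 1.0 kcal/mol as margin; at least four of five counted steps lay inside. Here: 73.3 kcal/mol with the median correction, 72.9 kcal/mol by the calculation: 0.4 kcal/mol apart, inside the margin.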